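Notes to self, starting from the drawing: `COC(=O)C[C:9]#[N+:6][N-:8]/[C:7](C)=[N:3]/C1CC1>>COC(=O)C[c:9]1[n:6][n:8][c:7](C)[n:3]1C1CC1`.

Bonds: C9-N3 is the one bond that forms, and no bond breaks as drawn. Everything else is a reshuffling of bonds already there. On the left C9-N6 is drawn triple, with a formal positive charge on N6 and a formal negative charge on N8. On the right both charges are gone and C9-N6 is a ring bond. C7-N3 drops to a single bond. N8-C7 rises to a double bond. The open chain runs C9, N6, N8, C7, N3, and its two ends meet. Substituents stay put: C9 carries the methylene with the ester group, C7 the methyl group, N3 the cyclopropyl ring. The product holds one five-membered ring with three nitrogens and two carbons.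

The step drawn here, read from left to right, is a ring closure of an N-imidoyl nitrile imine to a 4H-1,2,4-triazole.

What is open? How high is the saddle point between these two structures? From where is that height counted? How far does the number move from one level to another?

For the energies, here the level is ωB97M-V/def2-TZVP//B3LYP-D3(BJ)/def2-SVP in the gas phase, energies are told in electronic energy and a barrier is measured from the reactant at its lowest located minimum, save where something else is named. The ring closure has a barrier that comes to 2.6 kcal/mol in electronic energy above the reactant at its lowest located minimum at ωB97M-V/def2-TZVP//B3LYP-D3(BJ)/def2-SVP in the gas phase.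

Reminder for later: one saddle point can carry several barrier numbers, all correct, so write the starting point down every time. This is a single molecule, so there are no separated partners to count from. The minimum at the reactant end of the path is a starting point of its own. Counted from there, the step has a barrier that comes to 2.6 kcal/mol in electronic energy above the minimum at the reactant end of the path at ωB97M-V/def2-TZVP//B3LYP-D3(BJ)/def2-SVP in the gas phase.

Now the level of theory, with the structures kept and only the energies redone. On the geometries optimised at B3LYP-D3(BJ)/def2-SVP, the saddle point's and those of the minima on both sides, the barrier in electronic energy above the reactant at its lowest located minimum in the gas phase comes to 3.9 kcal/mol at B3LYP-D3(BJ)/def2-SVP, 4.4 kcal/mol at M06-2X/6-31G(d), 3.8 kcal/mol at ωB97X-D/def2-SVP and 2.6 kcal/mol at ωB97M-V/def2-TZVP.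

Two shifts go in the notes, each against the level that made the geometries. The first: set against B3LYP-D3(BJ)/def2-SVP, M06-2X/6-31G(d)//B3LYP-D3(BJ)/def2-SVP moves the barrier, counted from the reactant at its lowest located minimum, by 0.5 kcal/mol: the two values count as about the same; both barriers are in electronic energy in the gas phase. The second: set against B3LYP-D3(BJ)/def2-SVP, ωB97X-D/def2-SVP//B3LYP-D3(BJ)/def2-SVP moves the barrier, counted from the reactant at its lowest located minimum, by 0.1 kcal/mol: the two values count as about the same; both barriers are in electronic energy in the gas phase.

Where does the step lead?

The step has a -66.7 kcal/mol reaction energy in electronic energy between the minima at the two ends of the path at ωB97M-V/def2-TZVP//B3LYP-D3(BJ)/def2-SVP in the gas phase.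

The closure shows a -57.5 kcal/mol reaction energy in electronic energy between the minima at the two ends of the path at B3LYP-D3(BJ)/def2-SVP in the gas phase.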